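The forecaster thought first of the open methylene carbon on one molecule and of the methyl group on each triple-bonded carbon of the other. The step as drawn is `C1CC1[N+:6](=[CH2:8])[O-:7].C[C:2]#[C:4]C>>C[C:2]1=[C:4](C)[O:7][N:6](C2CC2)[CH2:8]1`. The step drawn here, read from left to right, is a 1,3-dipolar cycloaddition of a nitrone to an alkyne. Partner A is `[CH2:8]=[N+:6]([O-:7])C1CC1`, which bears N6, O7 and C8, and partner B is `C[C:2]#[C:4]C`, which bears C2 and C4. In partner A, N6 carries the cyclopropyl group, O7 and the methylene carbon C8. In partner B, C2 and C4 are joined by the triple bond, and each carries a methyl group. Two bonds form, C8-C2 and O7-C4, so a ring of five atoms closes, with N6 inside it.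

The forecaster reasoned that the straight triple bond had to bend toward the shape of the product on the way up. It reasoned that the two methyl groups would add to that cost. The forecaster judged that these costs would place the barrier a little above that of a terminal alkyne.

The forecaster mistakenly argued that C8 was the more nucleophilic end of partner A, though in a nitrone that end is the oxygen. It assumed that the oxygen end would lag. The methyl groups on both alkyne carbons should give no electronic bias against this. So C8-C2 was expected to be the shorter forming bond at the transition state, with O7-C4 somewhat longer. The forecaster reasoned that two new single bonds for two lost pi bonds would make the step strongly exothermic. It concluded that the transition state would be early, with both forming bonds still stretched well beyond their final lengths.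

Turning to the calculation, the level is ωB97M-V/def2-TZVP//B3LYP-D3(BJ)/def2-SVP in the gas phase, the energies are given in enthalpy and a barrier is counted from the separated molecules, unless something else is named. The whole step carries a -47.3 kcal/mol reaction energy between the separate, relaxed molecules of the two sides, in enthalpy at ωB97M-V/def2-TZVP//B3LYP-D3(BJ)/def2-SVP in the gas phase. Partner A has the HOMO of partner A at -6.1 eV at B3LYP-D3(BJ)/def2-SVP and the LUMO of partner A at -0.7 eV at B3LYP-D3(BJ)/def2-SVP. Partner B has the HOMO of partner B at -6.8 eV at B3LYP-D3(BJ)/def2-SVP and the LUMO of partner B at 1.5 eV at B3LYP-D3(BJ)/def2-SVP. Across the pair, the gap from the HOMO of partner A to the LUMO of partner B at B3LYP-D3(BJ)/def2-SVP, 7.7 eV, is larger than the gap from the HOMO of partner B to the LUMO of partner A at B3LYP-D3(BJ)/def2-SVP, 6.0 eV.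

Getting to the saddle point takes work on both molecules: the electronic distortion energy of partner B at B3LYP-D3(BJ)/def2-SVP in the gas phase, 12.0 kcal/mol, is smaller than that of partner A, 13.2 kcal/mol. Against this work stands an electronic interaction energy of -13.5 kcal/mol between the two distorted partners at the transition state at B3LYP-D3(BJ)/def2-SVP in the gas phase. The 13.2 kcal/mol of electronic energy to distort partner A, the 12.0 kcal/mol of electronic energy to distort partner B and the electronic interaction energy of -13.5 kcal/mol between them add up to the barrier of 11.7 kcal/mol in electronic energy above the separated molecules at B3LYP-D3(BJ)/def2-SVP in the gas phase. The calculation's figure for the step is a barrier that comes to 17.0 kcal/mol above the separated molecules, in enthalpy at ωB97M-V/def2-TZVP//B3LYP-D3(BJ)/def2-SVP in the gas phase. The blind forecast of 16.0 kcal/mol for the barrier in enthalpy above the separated molecules at ωB97M-V/def2-TZVP//B3LYP-D3(BJ)/def2-SVP in the gas phase was 1.0 kcal/mol too low, which counts as a hit.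

Now the geometry of that saddle point. The optimised structure has C8-C2 measuring 2.13 Å at the transition state. The forecast of 2.20 Å for C8-C2 was 0.07 Å too long, which counts as a hit. The carbon-oxygen bond in the same structure appears as O7-C4 measuring 2.18 Å. The forecast of 2.35 Å for O7-C4 was 0.17 Å too long. For scale, the ring in its finished form has C8-C2 measuring 1.51 Å at the product end of the path and O7-C4 measuring 1.37 Å.

How far have the bonds come by the saddle point? Bond orders are Wiberg bond orders in the IAO basis and charges are IAO charges, at B3LYP-D3(BJ)/def2-SVP. The two new bonds stand at a C8-C2 bond order of 0.37 at the transition state and an O7-C4 bond order of 0.28. The bonds present from the start show a C8-N6 bond order of 1.37, a C2-C4 bond order of 2.41 and an N6-O7 bond order of 1.22. Counted as a share of the change, C8-C2 has covered 37% of the way to its product bond order, and O7-C4 has covered 27% of the way to its product bond order. On average the two forming bonds stand at 32% of their change in bond order, and the calculation adds a synchronicity of 0.85 at the transition state. Along the path the bonds change in one stage. The blind forecast that the transition state would be early holds: the saddle point is early.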